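`C[NH:1][CH2:4][C:2](C)(O)[O:12]N>>C[NH:1][C:2](C)(O)[CH2:4][O:12]N` is the first reaction; notes to self on its four named atoms. N1 is a secondary amine nitrogen. It bears a methyl group and one hydrogen, and in the reactant its remaining bond goes to C4. C4 is a methylene carbon, the link between N1 and C2. C2 is a carbon with four non-hydrogen neighbours: C4, a methyl group, a hydroxyl group and O12. O12 is the oxygen of an aminooxy group, bonded to C2 on one side and to an amino nitrogen on the other. The molecule is an open chain on both sides of the arrow.

What changes here: C2-N1 forms and C4-O12 forms; C2-O12 breaks and C4-N1 breaks. Two bonds form and two break. The link between C2 and C4 is drawn single on both sides, and the two heteroatom groups trade places across it. The methylamino group goes from C4 to C2, and the aminooxy group goes from C2 to C4. At the transition state the reacting atoms form a ring of four: N1, C4, O12 and C2. In the product `C[NH:1][C:2](C)(O)[CH2:4][O:12]N` C2 holds N1, the hydroxyl group, its methyl group and C4, and C4 is a methylene carbon bound to O12. New at the end is a carbon that carries a nitrogen and a hydroxyl oxygen, with an oxygen-bearing methylene beside it. Gone is the carbon with two oxygens on it. Every hydrogen stays on the atom that held it at the start. Twelve bonds to hydrogen in the reactant: three on each of the two methyl groups, two on C4, one on N1, one on the hydroxyl oxygen, two on the amino nitrogen.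

`C[c:3]1[cH:5]c[nH:13][cH:9]1>>C[C@H:3]1[C-:5]=C[NH:13][CH+:9]1` is the second reaction. The reactant is a pyrrole with one methyl group: a five-membered ring of four carbons and one nitrogen. C3 is the ring carbon that bears the methyl group. C5 is the ring carbon next to C3 that bears H5. C9 is the other ring neighbour of C3, a carbon with one hydrogen, and it is bonded to N13. N13 is the ring nitrogen and has a hydrogen of its own. One ring carbon, between C5 and N13, has no label.

What changes here: C3-H5 forms and C5-H5 breaks. One bond forms and one breaks, and H5 goes from one ring carbon to its neighbour. In the product `C[C@H:3]1[C-:5]=C[NH:13][CH+:9]1` C3 has four single bonds, to the methyl group, the former H5, C5 and C9, and it is drawn with a stereo mark. C5 has no hydrogen left, carries a formal negative charge and is drawn with a double bond to the unlabelled carbon. C9 keeps its hydrogen and is drawn with a formal positive charge; N13 keeps its hydrogen too. The ring is still five-membered at the end. Seven bonds to hydrogen in the reactant: three on the methyl group and one each on C5, the unlabelled carbon, N13 and C9.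

Alike, read off the drawings: in each case whatever moves goes between two carbons that are bonded to each other, and the set of atoms is unchanged from start to end. Unalike: one molecule is an open chain with two nitrogens and two oxygens, the other a ring with a single nitrogen. In the chain two heavy-atom groups swap, in the ring one hydrogen shifts. The chain product is drawn without formal charges, the ring product with a plus and a minus. Four listed bonds form or break in the chain, two in the ring.

Sorting the pair by what moves, in the second reaction a hydrogen is among the atoms whose bonds form or break, in the first reaction none is; both start from one molecule and end as one. The level is ωB97M-V/def2-TZVP on geometries from B3LYP-D3(BJ)/def2-SVP in the gas phase throughout; each barrier is counted from the minimum at the reactant end of the path. Zero-point and thermal terms come from a frequency calculation at B3LYP-D3(BJ)/def2-SVP, at 298.15 K. For the first reaction, in kcal/mol: 86.7 in electronic energy, 83.0 with zero-point energy, 83.4 as an enthalpy, 82.8 as a free energy (harmonic, 1 atm), 82.7 as a free energy (low modes after Grimme, 1 M). For the second reaction, in kcal/mol: 82.7 in electronic energy, 79.6 with zero-point energy, 79.5 as an enthalpy, 79.9 as a free energy (harmonic, 1 atm), 79.8 as a free energy (low modes after Grimme, 1 M). From 1 atm to 1 M neither free-energy barrier moves: in each reaction one species becomes one saddle point. Apart from the standard state, the last step moves the first reaction's barrier by about -0.2 and the second's by about -0.1 kcal/mol: the low modes' treatment after Grimme.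

For the swap of the methylamino and aminooxy groups, among the 2,894 reactions from one molecule with no hydrogen among the atoms whose bonds form or break, whose changing bonds close a ring of four, the zero-point step has a median of -1.9 and its first and last tenth at -3.3 and -0.8 kcal/mol: the first reaction's, -3.7 kcal/mol, lies below the first. Turning to the hydrogen shift on the pyrrole ring, among the 830 reactions from one molecule, where a hydrogen goes from carbon to carbon, the zero-point step has a median of -3.7 and its first and last tenth at -5.2 and -2.7 kcal/mol: the second reaction's, -3.1 kcal/mol, lies between these two tenths. Side by side, zero-point energy shifts the first reaction's barrier by -3.7 and the second reaction's by -3.1 kcal/mol; 0.6 kcal/mol lies between the two steps, and the lower one is the first reaction's. With the bonds to hydrogen already counted off both drawings, the first reaction has twelve modes above 2,500 cm-1 in the reactant and twelve at the saddle point; the second has seven and six; in both the first count equals the number of bonds to hydrogen atoms. Where C5-H5 breaks and C3-H5 forms, a bond to hydrogen is in play, and the modes above 2,500 cm-1 move the first reaction's barrier by -0.1 and the second's by -4.8 kcal/mol: the second reaction's part is the lower by 4.7 kcal/mol; all other modes together move the first's by -3.6 and the second's by +1.7 kcal/mol. Set beside pairs sorted the same way, the zero-point step is not the lower where a hydrogen is among the atoms whose bonds form or break: against the run of pairs of this kind, of which 79 in 100 show it. For the group swap next to the hydrogen shift, the first reaction's barrier is the higher in both: by 4.0 kcal/mol in electronic energy and by 2.9 kcal/mol in free energy (low modes after Grimme, 1 M), a gap narrower by 1.1 kcal/mol.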